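Which bonds change in `O=[C:1]=[CH:5]Cl.O=[C:9]=[CH:7]Cl>>O=[C:1]1[C@@H:5](Cl)[C:9](=O)[C@@H:7]1Cl`, and how high is its barrier?

Two bonds have to be made: C5-C9 forms and C1-C7 forms. Nothing has to be broken outright, yet two double bonds are spent: C5-C1 drops to a single bond, and C7-C9 drops to a single bond.

Take the left-hand partner as drawn. An oxygen is double-bonded to C1, C1 is double-bonded to C5, and C5 carries one chlorine and one hydrogen. So C1 stands between two double bonds and bears no hydrogen. The right-hand partner is the same molecule, with C9 in the place of C1 and C7 in the place of C5; the labels are all that tell the two apart.

Now read the connections. C5, the chlorine-bearing carbon of one partner, joins C9, the oxygen-bearing carbon of the other. C7 joins C1, which is the same pairing seen from the other side. Going round, the atoms run C1, C5, C9, C7 and back to C1, so a four-membered ring closes. C1 and C9 are not neighbours in that ring, and neither are C5 and C7.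

A tally atom by atom helps. C1 keeps its double bond to oxygen and has single bonds to C5 and C7 in the product. C9 keeps its double bond to oxygen and has single bonds to C5 and C7. C5 keeps its chlorine and hydrogen and has single bonds to C1 and C9, and C7 keeps its chlorine and hydrogen and has single bonds to C1 and C9. The drawing marks a configuration at C5 and at C7, and it shows no formal charge on either side.

The whole change is one step with one saddle point, and the height of that saddle point is the question left.

No structure was relaxed in a solvent: each number there rests on single points at the gas-phase geometries and is set against the gas phase; energies are electronic, at B3LYP-D3(BJ)/def2-SVP, the barrier counted from the complex of the two partners; 0.5 kcal/mol or less counts as about the same.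

For this step the calculation finds a barrier of 15.7 kcal/mol in the gas phase.

In acetonitrile the conductor-like model lowers the barrier by 6.5 kcal/mol and SMD lowers it by 6.8 kcal/mol.

In toluene the conductor-like model lowers the barrier by 3.4 kcal/mol and SMD lowers it by 3.2 kcal/mol.

Of the two solvents in the conductor-like model, acetonitrile gives the lower barrier, by 3.1 kcal/mol.

Charges are IAO charges.

The labelled atoms are the carbons C1 and C9, each bearing an oxygen, and the carbons C5 and C7, each bearing a chlorine, and at them C5-C9 and C1-C7 form, C5-C1 drops to a single bond and C7-C9 drops to a single bond.

At the transition state the labelled atoms bear 0.19 e less charge, signs aside, than at the reactant end of the path.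

Of every 100 steps computed alike whose labelled atoms bear over 0.10 e less charge, signs aside, at the transition state, acetonitrile in the conductor-like model lowers the barrier in 31, leaves it about the same in 38 and raises it in 31: this step is one of the 31 with the lower barrier; in SMD acetonitrile lowers this step's barrier.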